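`COc1ccc([CH:6]=[N+:8]=[N-:5])cc1.CS[CH:2]=[CH2:1]`

Let us start with the ring, and you can trace it with a finger as we go. Five atoms take part: C6, N8 and N5 from one partner, C1 and C2 from the other. The whole change is `COc1ccc([CH:6]=[N+:8]=[N-:5])cc1.CS[CH:2]=[CH2:1]>>COc1ccc([C@H:6]2[N:8]=[N:5][CH2:1][C@H:2]2SC)cc1`. The first partner, `COc1ccc([CH:6]=[N+:8]=[N-:5])cc1`, carries a chain of three atoms on a ring with a methoxy group: the carbon C6, then N8 with a formal positive charge, then the end atom N5 with a formal negative charge. The second partner, `CS[CH:2]=[CH2:1]`, is an alkene in which C2 bears a methylthio group and C1 is a plain methylene end.

What has to happen to reach `COc1ccc([C@H:6]2[N:8]=[N:5][CH2:1][C@H:2]2SC)cc1`? Two bonds form. C6-C2 is a new bond between the two substituted carbons, and N5-C1 is a new bond between the end nitrogen and the methylene carbon. Inside the partners, C6-N8 drops to a single bond and C2-C1 drops to a single bond. The reacting atoms form a ring of five atoms at the transition state.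

That leaves you with questions. How high is the climb? Where on the path does the transition state lie? Do all these bonds change in a single sweep, or in separate phases?

Two conventions, and then we walk. On the bonding side, bond orders are Wiberg bond orders in the IAO basis and charges are IAO charges. On the energy side, unless something else is named, an energy here is an electronic energy at B3LYP-D3(BJ)/def2-SVP in the gas phase, and a barrier is counted from the complex of the two partners.

Now look at the two gaps that must close, carbon to carbon and nitrogen to carbon. At a point on the reactant side of the path, 23% into the stretch of the path in which the bonds change, the electronic energy at B3LYP-D3(BJ)/def2-SVP in the gas phase stands at 15.2 kcal/mol above the complex of the two partners; C6-C2 is 2.55 Å long (bond order 0.14), N5-C1 is 2.32 Å long (0.17).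

Where is the top? According to the calculation, the transition state lies at 42% of the stretch of the path in which the bonds change. And what kind of transition state is that? Here judged by how far the bond changes have come, the transition state is early.

How high is it, then? The path's own summit amounts to a 19.0 kcal/mol barrier in electronic energy above the complex of the two partners at B3LYP-D3(BJ)/def2-SVP in the gas phase. Right beside it you can set the value from the second method on the same geometry, a 22.1 kcal/mol barrier in electronic energy above the complex of the two partners at ωB97M-V/def2-TZVP//B3LYP-D3(BJ)/def2-SVP in the gas phase.

Next, the question of phases. You asked whether the changes come in a single sweep; the computed answer is that along the path the bonds change in one stage. For each new bond you can also ask where its midpoint falls. For the carbon-carbon bond, C6-C2 reaches half of its change at 55% of the stretch of the path in which the bonds change. For the nitrogen-carbon bond, N5-C1 reaches half of its change at 51% of that stretch.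

Finally, walk on to the product end and look once again at the same two distances and at the energy. There, 96% into the stretch of the path in which the bonds change, the electronic energy at B3LYP-D3(BJ)/def2-SVP in the gas phase stands at 12.5 kcal/mol below the complex of the two partners; C6-C2 is 1.75 Å long (bond order 0.87), N5-C1 is 1.58 Å long (0.93).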